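How high is the climb when a four-membered ring opens by losing one carbon-carbon bond? Look at the reaction as drawn: `C[C@@:5]1(c2ccccc2Cl)[CH2:6][CH:1]=[N:9]1>>C/[C:5](c1ccccc1Cl)=[N:9]/[CH:1]=[CH2:6]`. As drawn, from left to right, this step is a four-electron ring opening of a 1-azetine.

Now read the structures with me. The ring of the reactant holds three carbons and one nitrogen. C5 carries a methyl group and a phenyl ring with chlorine on the carbon next to its point of attachment. C6 is a methylene, and C1 bears one hydrogen and is double-bonded to N9. What has to change? One bond breaks, C6-C5. C6-C1 rises to a double bond, N9-C5 rises to a double bond, and C1-N9 drops to a single bond. You have a few questions to put. Does all this happen in one go, or does the path pass through an intermediate? How long is the breaking bond at the saddle point? Where does that point lie between the two ends?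

Take the first question. The path runs in one stage. At the saddle point, the calculation finds a single imaginary frequency of 605i cm-1. Now the breaking bond: set a C6-C5 distance of 1.57 Å at the reactant end of the path beside a C6-C5 distance of 2.17 Å at the transition state. Charges are IAO charges and bond orders are Wiberg bond orders in the IAO basis, at B3LYP-D3(BJ)/def2-SVP. How far has this bond come? C6-C5 stands at 49% of its change in bond order at the transition state. The structure there shows C6-C5 with a bond order of 0.51. Around the ring you read C6-C1 with a bond order of 1.33 and N9-C5 with a bond order of 1.27. The remaining ring bond stands as C1-N9 with a bond order of 1.60. So where does the saddle point lie? The transition state is central.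

Now you can turn to the energy. Energies are given in electronic energy at ωB97X-D/def2-SVP//B3LYP-D3(BJ)/def2-SVP in the gas phase and a barrier is counted from the reactant at its lowest located minimum, unless something else is named. The ring opening faces a barrier that comes to 39.9 kcal/mol in electronic energy above the reactant at its lowest located minimum at ωB97X-D/def2-SVP//B3LYP-D3(BJ)/def2-SVP in the gas phase. And where does the step end? The open chain `C=C/N=C(/C)c1ccccc1Cl` closes the step with a -2.5 kcal/mol reaction energy in electronic energy between the reactant and the product, each at its lowest located minimum at ωB97X-D/def2-SVP//B3LYP-D3(BJ)/def2-SVP in the gas phase.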